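`C/[N:6]=[CH:3]\C.C[O:5][CH2:4]C`

Read from the drawing, the imine carbon C3 carries a methyl group and a hydrogen, the imine nitrogen N6 carries a methyl group, and in the ether O5 stands between a methyl group and the methylene carbon C4, which carries a methyl group of its own: `C/[N:6]=[CH:3]\C.C[O:5][CH2:4]C>>C[N:6]([C@@H:3](C)[O:5]C)[CH2:4]C`. A carbon-nitrogen bond forms, a carbon-oxygen bond forms, a carbon-oxygen bond breaks and a carbon-nitrogen double bond becomes a single bond: this pattern the step shares with the other members of its class, steps that start from two molecules, all from a public data set, all recomputed alike. Membership goes by the changing bonds and by which of them share an atom, not by what else the molecules bear; the largest member has 10 non-hydrogen atoms. The two molecules are an imine, `C/[CH:3]=[N:6]\C`, and ethyl methyl ether, `C[CH2:4][O:5]C`, both open chains. C4-O5 breaks, parting the ethyl group from the methoxy group. In the same step the ethyl group goes to nitrogen as C4-N6 forms, the methoxy group goes to carbon as O5-C3 forms, and C3-N6 drops to a single bond. At the saddle point the reacting atoms form a ring of four atoms, running C3, N6, C4, O5. The product, `C[CH2:4][N:6](C)[C@@H:3](C)[O:5]C`, has two new bonds: N6 now bears an ethyl group, a methyl group and C3, and C3 bears the methoxy oxygen O5, a methyl group and a hydrogen, and is drawn as a stereocentre. Counted from the separated molecules: electronic energies, gas phase, geometries from B3LYP-D3(BJ)/def2-SVP throughout. This step's barrier is 79.3 kcal/mol at B3LYP/def2-SVP and 72.3 kcal/mol at B3LYP-D3(BJ)/def2-SVP: it moves by -7.0 kcal/mol. The 70 steps of its class computed alike show -5.7 kcal/mol in the median for that change, eight of ten between -7.2 kcal/mol and -4.4 kcal/mol: this step lies inside that span. For a next step of this class computed alike, add the class's median to its barrier at B3LYP/def2-SVP and allow 1.5 kcal/mol either way for the barrier at B3LYP-D3(BJ)/def2-SVP: eight of ten or more of the counted steps lay inside. Left as it stands, this step's 79.3 kcal/mol at B3LYP/def2-SVP lies 7.0 kcal/mol from its barrier at B3LYP-D3(BJ)/def2-SVP; once the median is added the distance is 1.3 kcal/mol (the sum: 73.6 kcal/mol): within the allowance. The 70 steps counted include this step.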